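`C[C:8](=[NH:5])[O:3][CH2:7]/[CH:2]=[CH:9]/c1cccc([N+](=O)[O-])c1`

The question is how high the barrier of this step stands and what that figure depends on. As drawn, C8 carries a methyl group and is bonded to the imine nitrogen N5 and to O3. O3 is joined to the methylene carbon C7, C7 is bonded to the alkene carbon C2, and the other alkene carbon, C9, carries a benzene ring that bears a nitro group. The step as drawn is `C[C:8](=[NH:5])[O:3][CH2:7]/[CH:2]=[CH:9]/c1cccc([N+](=O)[O-])c1>>C[C:8]([NH:5][C@@H:9](c1cccc([N+](=O)[O-])c1)[CH:2]=[CH2:7])=[O:3]`. The step drawn here, read from left to right, is a [3,3]-sigmatropic rearrangement of an allylic imidate to an amide (the Overman type).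

N5-C9 forms and O3-C7 breaks. C8-O3 rises to a double bond, N5-C8 drops to a single bond, C7-C2 rises to a double bond and C2-C9 drops to a single bond. The reacting atoms form a ring of six atoms at the transition state, a chair.

The forecaster reasoned that the step would run downhill because the carbon-oxygen double bond gained would outweigh the carbon-nitrogen double bond lost. It thought the conjugation given up by the alkene would cost some energy in return. The forecaster expected the cyclic transition state to be well organised, but it reasoned that the carbon-oxygen bond would have to stretch before the nitrogen engaged the other end.

Unless the sentence names something else, read every energy as electronic energy at ωB97M-V/def2-TZVP on geometries from B3LYP-D3(BJ)/def2-SVP in the gas phase and every barrier as measured from the reactant at its lowest located minimum. The calculation gives a barrier that comes to 41.6 kcal/mol in electronic energy above the reactant at its lowest located minimum at ωB97M-V/def2-TZVP//B3LYP-D3(BJ)/def2-SVP in the gas phase. On the height of this climb, the blind forecast of 27.0 kcal/mol for the barrier in electronic energy above the reactant at its lowest located minimum at ωB97M-V/def2-TZVP//B3LYP-D3(BJ)/def2-SVP in the gas phase was 14.6 kcal/mol too low.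

That figure is one kind of energy among several. Zero-point energy brings a barrier that comes to 40.0 kcal/mol in electronic energy with zero-point energy above the reactant at its lowest located minimum at ωB97M-V/def2-TZVP//B3LYP-D3(BJ)/def2-SVP in the gas phase. Enthalpy then yields a barrier that comes to 39.7 kcal/mol in enthalpy above the reactant at its lowest located minimum at ωB97M-V/def2-TZVP//B3LYP-D3(BJ)/def2-SVP in the gas phase.

The standard state fixes the reference at which each species is counted, a gas at a set pressure and a dissolved species at a set concentration. With the molar reference and the low modes treated separately, free energy has a barrier that comes to 40.7 kcal/mol in free energy (low modes after Grimme, 1 M) above the reactant at its lowest located minimum at ωB97M-V/def2-TZVP//B3LYP-D3(BJ)/def2-SVP in the gas phase.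

The level of theory is the next thing to vary. On the geometries optimised at B3LYP-D3(BJ)/def2-SVP, the saddle point's and those of the minima on both sides, the barrier in electronic energy above the reactant at its lowest located minimum in the gas phase comes to 37.7 kcal/mol at B3LYP-D3(BJ)/def2-SVP, 39.9 kcal/mol at B3LYP/6-31G(d), 44.7 kcal/mol at M06-2X/6-31G(d), 44.4 kcal/mol at M06-2X/def2-TZVP and 41.6 kcal/mol at ωB97M-V/def2-TZVP.

Solvent models come last. At B3LYP-D3(BJ)/def2-SVP, in electronic energy, a conductor-like polarizable continuum model of acetonitrile in place of the gas phase lowers the barrier, counted from the reactant at its lowest located minimum, by 1.9 kcal/mol.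

The step closes with a reaction energy of -10.9 kcal/mol in electronic energy between the minima at the two ends of the path at ωB97M-V/def2-TZVP//B3LYP-D3(BJ)/def2-SVP in the gas phase. It yields a reaction energy of -13.9 kcal/mol in electronic energy between the reactant and the product, each at its lowest located minimum at ωB97M-V/def2-TZVP//B3LYP-D3(BJ)/def2-SVP in the gas phase. The blind forecast of -17.0 kcal/mol for the reaction energy in electronic energy between the reactant and the product, each at its lowest located minimum at ωB97M-V/def2-TZVP//B3LYP-D3(BJ)/def2-SVP in the gas phase was 3.1 kcal/mol too low.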